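`COc1cccc([C@:6]2(C(F)(F)F)[CH2:1][C:7](=O)[O:5]2)c1`

C6 of the four-membered ring carries a trifluoromethyl group and an aryl ring, and that aryl ring has a methoxy group meta to the point of attachment. Next to C6 in the ring stand C1, a methylene carbon, and O5, the ring oxygen. C7 is a carbonyl carbon. The step as drawn is `COc1cccc([C@:6]2(C(F)(F)F)[CH2:1][C:7](=O)[O:5]2)c1>>COc1cccc([C:6](C(F)(F)F)=[O:5])c1.O=[C:7]=[CH2:1]`.

As drawn, from left to right, this step is a [2+2] cycloreversion of a beta-lactone to a ketene and a carbonyl compound.

How is the reactant built? Going round the ring, the atoms are C6, C1, C7 and O5, and O5 closes back onto C6. C1 has two hydrogens outside the ring and joins C6 to C7. C7 has its carbonyl oxygen outside the ring and is bonded to both C1 and O5, which makes C7 and O5 the ester link of the ring. C6 bears four different groups: the trifluoromethyl group, the aryl ring, C1 and O5. It is the stereocentre of the molecule as drawn.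

Which bonds change? Two bonds break, and they lie opposite each other in the ring: C1-C6 and O5-C7. The other two ring bonds stay and change their order: C1-C7 rises to a double bond, and C6-O5 rises to a double bond. The trifluoromethyl group and the aryl ring stay on C6, and the carbonyl oxygen stays on C7.

What comes apart? The ring opens into two molecules. One is the aryl trifluoromethyl ketone `COc1cccc([C:6](=[O:5])C(F)(F)F)c1`, with O5 as its carbonyl oxygen. The other is the ketene `[CH2:1]=[C:7]=O`, in which C7 bears two double bonds.

On geometries from B3LYP-D3(BJ)/def2-SVP throughout: electronic energies in the gas phase, with barriers from the reactant at its lowest located minimum. This step's barrier reads 58.4 kcal/mol at M06-2X/def2-TZVP and 59.7 kcal/mol at ωB97M-V/def2-TZVP, a move by +1.3 kcal/mol. For that change the class's median is +0.7 kcal/mol over 161 steps computed alike; eight of ten lie between +0.1 kcal/mol and +1.6 kcal/mol; this step lies inside that span. In eight of ten or more of these steps the class's median, added to the barrier at M06-2X/def2-TZVP, gave the barrier at ωB97M-V/def2-TZVP to within 0.9 kcal/mol: on a next step of the class computed alike allow for that much. This step's own sum, 59.1 kcal/mol, misses its barrier at ωB97M-V/def2-TZVP by 0.6 kcal/mol: within the allowance.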